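In `CC(=O)O[C@@H:4]1[C:5](=O)[CH:6]=[C:3]1c1ccccc1>>CC(=O)O/[CH:4]=[C:3](/c1ccccc1)[CH:6]=[C:5]=O`, no bond has to be made between atoms that were unconnected, and the one bond to be broken is C5-C4. As drawn, from left to right, this step is an electrocyclic ring opening of a cyclobutenone to a vinylketene.

The reactant is a four-membered carbocycle of C3, C4, C5 and C6. C5 is the carbonyl carbon of the ring, doubly bonded to its oxygen and singly bonded to its ring neighbours C4 and C6. C4 is the saturated ring carbon: it carries a hydrogen and the acetoxy group, attached through oxygen, and it is a stereocentre as drawn. C6 carries a hydrogen and is doubly bonded to C3. C3 carries the phenyl group and is singly bonded to C4.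

C5-C4 breaks, and this opens the ring. C5-C6 rises to a double bond, C3-C4 rises to a double bond, and C6-C3 drops to a single bond. No bond of the acetoxy group or of the phenyl group changes. The product is an open chain with two new features: a ketene unit, in which C5 is doubly bonded to both C6 and its oxygen, and an alkene between C3 and C4. C4 now bears a hydrogen and the acetoxy group, while C3 bears the phenyl group and C6. As drawn, the acetoxy oxygen and C6 lie on the same side of that alkene, with the phenyl group on the opposite side.

On geometries from B3LYP-D3(BJ)/def2-SVP throughout: electronic energies in the gas phase, with barriers from the reactant at its lowest located minimum. This step's barrier reads 33.8 kcal/mol at B3LYP-D3(BJ)/def2-SVP and 32.4 kcal/mol at B3LYP-D3(BJ)/def2-TZVP, a move by -1.4 kcal/mol. That move has a median of -1.3 kcal/mol in its class (578 steps computed alike) and runs from -2.1 kcal/mol to -0.7 kcal/mol in eight of ten: this step lies inside that span. For a next step of this class computed alike: add the class's median to the barrier at B3LYP-D3(BJ)/def2-SVP and allow for 0.8 kcal/mol: so near the sum came to the barrier at B3LYP-D3(BJ)/def2-TZVP in eight of ten or more of these steps. On this step itself 33.8 kcal/mol with the median added gives 32.5 kcal/mol, 0.1 kcal/mol from the 32.4 kcal/mol at B3LYP-D3(BJ)/def2-TZVP: within that allowance.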